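The reactant end of the path holds two molecules, `CCC#[N+][N-]C` and `C/N=C/CC(F)F`. Labelled on the reacting atoms, the reaction as drawn is `CC[C:7]#[N+:6][N-:3]C.C/[N:8]=[CH:2]/CC(F)F>>CC[C:7]1=[N:6][N:3](C)[C@@H:2](CC(F)F)[N:8]1C`. The step drawn here, read from left to right, is a 1,3-dipolar cycloaddition of a nitrile imine to an imine.

In the nitrile imine, C7 carries an ethyl group and is drawn with a triple bond to N6. N6 bears the positive formal charge and is bonded to N3, which bears the negative formal charge and a methyl group. In the imine, N8 carries a methyl group and is drawn with a double bond to C2, and C2 carries a hydrogen and a difluoroethyl group.

Read across the arrow, two bonds form: C7-N8 and N3-C2. The new bond C7-N8 joins the carbon terminus of the nitrile imine to the nitrogen of the imine, and the new bond N3-C2 joins the nitrogen terminus of the nitrile imine to the carbon of the imine. The product holds a ring of five atoms: C7, N6, N3, C2 and N8. In that ring C7-N6 is drawn as a double bond, N8-C2 drops to a single bond, and the formal charges on N6 and N3 are gone.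

The drawings leave open how high the path climbs and where on it the transition state stands. Two conventions apply to what comes next. Bond orders are Wiberg bond orders in the IAO basis and charges are IAO charges. Unless the sentence names something else, read every energy as electronic energy at B3LYP-D3(BJ)/def2-SVP in the gas phase and every barrier as measured from the complex of the two partners.

The atom pairs to look at are C7 with N8 and N3 with C2. In the calculation, once 2% of the stretch of the path in which the bonds change lies behind, the electronic energy at B3LYP-D3(BJ)/def2-SVP in the gas phase has come to 4.5 kcal/mol above the complex of the two partners; C7-N8 measures 2.60 Å (bond order 0.05), N3-C2 measures 2.65 Å (0.06).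

Where on the path does the transition state lie? 31% of the stretch of the path in which the bonds change lies before the transition state.

How high is that transition state? The calculation gives a barrier that comes to 9.3 kcal/mol above the complex of the two partners, in electronic energy at B3LYP-D3(BJ)/def2-SVP in the gas phase. Beside it stands a barrier that comes to 10.8 kcal/mol above the complex of the two partners, in electronic energy at ωB97M-V/def2-TZVP//B3LYP-D3(BJ)/def2-SVP in the gas phase.

How far have the two forming bonds come at the transition state? At the transition state the two forming bonds stand, on average, at 25% of their change in bond order; under 40% counts as early and over 60% as late, so it is early; the per cent of the stretch measures something else, the place on the way. The path runs in one stage.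

Then C7, N8, N3 and C2 are the atoms to look at again: once 51% of the stretch of the path in which the bonds change lies behind, the electronic energy at B3LYP-D3(BJ)/def2-SVP in the gas phase has come to 0.8 kcal/mol below the complex of the two partners; C7-N8 measures 1.72 Å (bond order 0.75), N3-C2 measures 2.14 Å (0.49).

At 51% of that stretch the path is not yet at its end: the energy there lies 52.1 kcal/mol above the minimum at the product end of the path. The step has a reaction energy of -52.9 kcal/mol between the minima at the two ends of the path, in electronic energy at B3LYP-D3(BJ)/def2-SVP in the gas phase.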